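`c1ccc(-c2cccc[n:7]2)cc1.C[C:9](=[O:6])[O:5][OH:1]`

Which of the bonds N7-O1, H1-O6, O1-H1 and O1-O5 are made and which are broken in `c1ccc(-c2cccc[n:7]2)cc1.C[C:9](=[O:6])[O:5][OH:1]>>c1ccc(-c2cccc[n+:7]2[O-:1])cc1.C[C:9]([OH:6])=[O:5]`?

The step drawn here, read from left to right, is an oxidation of a pyridine at nitrogen to its N-oxide by a peracid.

What does the left side hold? The first molecule, `c1ccc(-c2cccc[n:7]2)cc1`, is a pyridine with N7 as its uncharged ring nitrogen and a phenyl group on the ring carbon beside N7. Two six-membered rings make up this molecule, joined by a single carbon-carbon bond. Its partner, `C[C:9](=[O:6])[O:5][OH:1]`, is the peracid, with an open chain that runs from C9 through O5 and O1 to H1. O6 is the second oxygen on C9, drawn with a double bond to it.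

What does the right side hold? The pyridine has become its N-oxide, `c1ccc(-c2cccc[n+:7]2[O-:1])cc1`, and the peracid has become acetic acid, `C[C:9]([OH:6])=[O:5]`.

Which bonds are new? N7-O1 forms between the ring nitrogen and the hydroxyl oxygen of the peracid. H1-O6 forms on the oxygen that carried the double bond.

Which bonds are gone? O1-O5, the peroxide link, breaks, and O1-H1 is lost as well. O1 thus keeps neither of the bonds it holds on the left.

What else is drawn differently at the reacting atoms? C9-O6 drops to a single bond, and O5-C9 rises to a double bond. N7 carries a formal positive charge on the product side, and O1 carries a formal negative charge.

The level is B3LYP-D3(BJ)/def2-SVP in the gas phase, for geometries and harmonic frequencies too; both reaction energies are differences between the separate, relaxed molecules of the two sides, product side less reactant side; in this class two molecules become two others.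

In electronic energy the reaction energy is -23.6 kcal/mol, with zero-point energy -23.0 kcal/mol: this step's correction comes to +0.6 kcal/mol.

Zero-point energy is what vibrations hold even at absolute zero: the correction is the product side's zero-point energy less the reactant side's.

For the 2,071 computed steps of whatever class in which two molecules become two others, the largest with 23 non-hydrogen atoms, the corrections have their median at +1.2 kcal/mol; -0.2 kcal/mol to +1.8 kcal/mol holds four in five; for a step whose class is not counted, that gives: electronic reaction energy plus 1.2 kcal/mol, margin 1.4 kcal/mol. A step run backwards has the opposite correction, though, so that estimate holds only for steps like those counted.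

+0.6 kcal/mol is the median correction of 58 counted steps of this one class; four in five of them lie from +0.5 kcal/mol to +0.7 kcal/mol; the step told here stands inside that range.

The reaction energy with zero-point energy of a further step of this class is estimated by its electronic reaction energy plus 0.6 kcal/mol, the margin being 0.1 kcal/mol, as far as that range reaches from the median; the margins told here describe the correction's spread, not the reaction energy's accuracy.

Worked on this step, the rule by the count of molecules gives -22.4 kcal/mol; computed: -23.0 kcal/mol; 0.6 kcal/mol apart, inside the count's margin of 1.4 kcal/mol.

With the class's median, -23.6 kcal/mol plus 0.6 kcal/mol, the estimate for this step, -23.0 kcal/mol, meets the computed value to the tenth; the nearer estimate is the class's.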